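Groups first, read from `C[Si](C)(C)C[N+:8]([CH-:5][C:7](C)=[CH2:2])=[CH2:3]>>C[Si](C)(C)C[N:8]1[CH:5]=[C:7](C)[CH2:2][CH2:3]1`. The left side is `[CH2:2]=[C:7](C)[CH-:5][N+:8](=[CH2:3])C[Si](C)(C)C`, the right side `C[C:7]1=[CH:5][N:8](C[Si](C)(C)C)[CH2:3][CH2:2]1`. The reacting atoms lie along a chain: C3, N8, C5, C7, C2. Both ends of that chain are bare methylene carbons: C3 carries two hydrogens and is bonded to N8, and C2 carries two hydrogens and is bonded to C7. C5, in the middle stretch, carries one hydrogen and the formal negative charge. N8 carries the formal positive charge and also the one group with silicon in it, a trimethylsilylmethyl group: a methylene joined to N8 and to a silicon that bears three methyl groups. The silicon stands one carbon out from N8, off the chain. C7 carries a methyl group, so the atom next to C2 is substituted while C2 itself is not.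

The step drawn here, read from left to right, is a 1,5-electrocyclisation of a C-vinyl azomethine ylide.

Now the bonds, as drawn. On the left, N8-C3 is a double bond and C7-C2 is a double bond, with C5 between N8 and C7. C3-C2 forms: this new bond joins the two ends of the chain, and it is the one bond drawn as forming. Nothing is drawn as breaking outright; the other drawn changes are changes of bond order along the chain. N8-C3 drops to a single bond. C7-C2 drops to a single bond. C5-C7 rises to a double bond. The formal charges on N8 and C5 are gone on the right, which is a neutral molecule.

The product has a five-membered ring. Going round it from N8: C5 with its hydrogen, C7 with its methyl group, C2 and C3 as two ring methylene groups, then back to N8. The ring double bond is C5-C7, so N8 is now attached to an alkene carbon. Counting hydrogens on each chain atom gives the same numbers on both sides: one on C5, two on C2, two on C3. The two groups come through the step on the atoms that held them: the trimethylsilylmethyl group on N8, the methyl group on C7.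

At B3LYP-D3(BJ)/def2-SVP in the gas phase: electronic energies, counted from the minimum at the reactant end of the path; a bond's progress is the share made of its change in Wiberg bond order between the path's two ends. The barrier comes to 11.1 kcal/mol, the reaction energy to -34.2 kcal/mol. At the saddle point C3-C2 measures 2.43 Å (bond order 0.44). The 104 steps of its class, computed alike, have a median of 31% for how far the forming bond has come at the saddle point, and eight of ten lie between 30% and 33%; here it is 34%: this step lies at the upper edge of that span, within a point of its end. Halved at the median of their reaction energies, -41.0 kcal/mol, these steps show a median of 31% at the saddle points of the more downhill half and of 32% in the other half: within a point of each other: in this class the two halves do not part; this step is of the less downhill half. Three classes computed alike, in the order of their median reaction energies, each with that median and with the median of how far the bonds have come at its saddle points: this step's own class, 104 steps: -41.0 kcal/mol, 31%; 119 steps of the kind a [2+2] cycloaddition of two ketenes to a 4-alkylidene beta-lactone (the diketene type): -30.8 kcal/mol, 33%; 494 steps of the kind a retro-hetero-Diels-Alder loss of carbon dioxide from a 3,6-dihydro-2-pyranone to a diene: -0.4 kcal/mol, 53%. In this step's class the bonds have come within 2 points of the class's median in eight of ten or more of the steps: so much to allow for on a next step of the class.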